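`C=[C:8]=[O:2].CO[C:9](C)=[C:3]=O`

Two ketene units meet in this case, and the drawn structures already say a good deal about them. In the substituted partner, C9 carries a methoxy group and a methyl group and is doubly bonded to C3, whose other double bond goes to a terminal oxygen. In the parent partner, C8 is the central carbon: it is doubly bonded on one side to a methylene end and on the other side to O2, and O2 carries nothing further. The reaction as drawn is `C=[C:8]=[O:2].CO[C:9](C)=[C:3]=O>>C=[C:8]1[O:2][C:3](=O)[C@:9]1(C)OC`. As drawn, from left to right, this step is a [2+2] cycloaddition of two ketenes to a 4-alkylidene beta-lactone (the diketene type).

Reading the two sides against each other settles the bookkeeping. The drawn product holds a four-membered ring of three carbons and one oxygen, with a methylene group outside the ring on one carbon, a carbonyl oxygen on the opposite one, and the methyl and methoxy groups on a third. C9-C8 and C3-O2 are the new bonds, so two bonds form. C9-C3 drops to a single bond, and C8-O2 drops to a single bond.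

The forecaster reasoned that the two partners would play unequal roles. It reasoned that the methoxy oxygen should feed electron density into the adjacent carbon-carbon double bond, and, mistakenly, that this should make C9 the nucleophilic terminus; in fact such donation enriches the far carbon, C3, and it is the ketene's own oxygen that makes C9 nucleophilic. The forecaster judged the position of C8 between oxygen and methylene to make it the electrophilic site. The path was expected to begin with C9 attacking C8. That attack should put negative charge on O2 and positive charge on C3. The forecaster pictured O2 then swinging onto C3 to close the ring. C3-O2 should thus form distinctly later than C9-C8. The forecaster expected two stages over a single saddle point, with the ring closure running on in a second stage and no separate minimum. The forecaster pictured the carbon-carbon bond partly formed at the saddle point and the carbon-oxygen distance still long. It judged the transition state to be central. The forecaster reasoned that the methoxy group should lower the barrier, and it reasoned that the methyl group should add a cost at the forming quaternary centre. The forecaster guessed one figure for that barrier.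

The calculation can now be followed from the reactant end toward the product end. For the numbers that come next, energies are given in electronic energy at B3LYP-D3(BJ)/def2-SVP in the gas phase, unless something else is named, and a barrier is counted from the complex of the two partners. Charges are IAO charges and bond orders are Wiberg bond orders in the IAO basis. The quantities to watch are the distances of C9-C8 and C3-O2, each with its bond order. At 2% of the stretch of the path in which the bonds change the electronic energy at B3LYP-D3(BJ)/def2-SVP in the gas phase is 8.4 kcal/mol above the complex of the two partners, with C9-C8 at 2.42 Å (bond order 0.09), C3-O2 at 2.71 Å (0.02).

Next in view is the saddle point itself. Where on the path does it lie? The transition state comes at 33% of the stretch of the path in which the bonds change. The blind forecast that the transition state would be central does not hold: judged by how far the bond changes have come, the transition state is early.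

Its height is the next quantity to settle. The calculation assigns it a barrier of 18.0 kcal/mol in electronic energy above the complex of the two partners at B3LYP-D3(BJ)/def2-SVP in the gas phase. Beside that stands a barrier of 18.7 kcal/mol in electronic energy above the complex of the two partners at ωB97M-V/def2-TZVP//B3LYP-D3(BJ)/def2-SVP in the gas phase. The blind forecast of 22.0 kcal/mol for the barrier in electronic energy above the complex of the two partners at B3LYP-D3(BJ)/def2-SVP in the gas phase was 4.0 kcal/mol too high.

Do C9-C8 and C3-O2 change together, or one after the other? At the transition state, C3-O2 is less advanced than C9-C8. Progress along each bond offers a second gauge, and here C9-C8 is half changed at 35% of the stretch of the path in which the bonds change, while C3-O2 is half changed at 67% of that stretch. The blind forecast that C9-C8 would change before C3-O2 along the path holds: along the path C3-O2 lags behind C9-C8.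

The overall shape of the path is the remaining matter. The forecast that the path would run in two stages does not hold: the path runs in one stage.

One further point of the stretch remains to be inspected, for the same two distances and bond orders. At 74% of the stretch of the path in which the bonds change the electronic energy at B3LYP-D3(BJ)/def2-SVP in the gas phase is 5.0 kcal/mol below the complex of the two partners, with C9-C8 at 1.55 Å (bond order 0.87), C3-O2 at 1.80 Å (0.59). At 74% of that stretch the path is not yet at its end: the energy there lies 26.8 kcal/mol above the minimum at the product end of the path. The calculation gives a -31.8 kcal/mol reaction energy in electronic energy between the minima at the two ends of the path at B3LYP-D3(BJ)/def2-SVP in the gas phase.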